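`C[C:4]#[N+:2][C-:6](c1ccco1)[CH:9]=[CH2:8]>>C[C:4]1=[N:2][C:6](c2ccco2)=[CH:9][CH2:8]1`

`CO[C-:6]([CH:9]=[CH2:8])[N+:2]#[C:4]C>>CO[C:6]1=[CH:9][CH2:8][C:4](C)=[N:2]1`

The two reactions drawn here belong to one class: read from left to right, each is a 1,5-electrocyclisation of a C-vinyl nitrile ylide.

One group on C6 is all that separates the two structures: the 2-furyl member carries a furan ring there, joined through the ring carbon next to the ring oxygen, and the methoxy member carries an oxygen with a methyl group on it. The rest of each molecule is the same. C4 bears a methyl group and is triple-bonded to N2; N2 is joined to C6; and C6 also bears a vinyl group, with C9 double-bonded to the terminal methylene carbon C8. As drawn, N2 has a positive formal charge and C6 a negative one. In both members the ends of this five-atom chain meet: C4-C8 forms, and it is the one new bond. No bond breaks. C6-C9 rises to a double bond and C9-C8 drops to a single bond. N2 and C4 stand double-bonded in the product. The varied group sits on C6, which is not an end of the new bond: C6 lies one atom away from each end, through N2 on one side and C9 on the other. Each product is neutral as drawn, a five-membered ring of four carbons and one nitrogen.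

No lower barrier is named where the two lie within 1.0 kcal/mol; the zero of both barriers is the reactant at its lowest located minimum; each structure is the one optimised at B3LYP-D3(BJ)/def2-SVP, whatever the level of its energy; all barriers here are electronic energies in the gas phase.

The 2-furyl member comes to a barrier of 11.6 kcal/mol at B3LYP-D3(BJ)/def2-SVP, the methoxy member to one of 10.1 kcal/mol; the methoxy member's is the lower by 1.5 kcal/mol.

The barriers at ωB97M-V/def2-TZVP are 9.0 kcal/mol for the 2-furyl member and 7.8 kcal/mol for the methoxy member, a gap of 1.2 kcal/mol with the methoxy member as the lower.

The 2-furyl member's barrier moves by -2.6 kcal/mol from B3LYP-D3(BJ)/def2-SVP to ωB97M-V/def2-TZVP, the methoxy member's by -2.3 kcal/mol; the methoxy member's barrier less the 2-furyl member's makes a gap of -1.5 kcal/mol before the change and of -1.2 kcal/mol after, a move of 0.3 kcal/mol.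

Across 112 counted pairs of 98 reactions in this class, a gap moves by 0.4 kcal/mol in the median where a barrier moves by 2.3 kcal/mol (sizes alone), and by 0.8 kcal/mol or less in eight pairs of ten; the order that is called at B3LYP-D3(BJ)/def2-SVP, in 57 pairs, stands at ωB97M-V/def2-TZVP in 44, is turned round in none and is too close to call in 13; this pair is among those counted.

With a further pair of the class in view, the gap at ωB97M-V/def2-TZVP is estimated as the gap at B3LYP-D3(BJ)/def2-SVP, plus or minus 0.8 kcal/mol in eight cases of ten; the barriers themselves move at least twice as far: 2.3 kcal/mol in the median against 0.4 kcal/mol; what is counted is what the change of level does to a pair's gap, not the error of either level.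

Worked on this pair: a move of 0.3 kcal/mol, within the allowance of 0.8 kcal/mol; the order of the two holds, with the methoxy member the lower at B3LYP-D3(BJ)/def2-SVP as at ωB97M-V/def2-TZVP.

How often such an estimate holds was counted on some computed cases of the class; for further cases it may hold less often.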